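`[F:8][C:7][F:4].COc1ccccc1C(C)(C)[C:6]#[CH:2]>>COc1ccccc1C(C)(C)[C:6]1=[CH:2][C:7]1([F:8])[F:4]`

`[F:8][C:7][F:4].CC(C)(c1ccc([N+](=O)[O-])cc1)[C:6]#[CH:2]>>CC(C)(c1ccc([N+](=O)[O-])cc1)[C:6]1=[CH:2][C:7]1([F:8])[F:4]`

Taken from left to right as drawn, each of the two reactions is an addition of a singlet carbene to an alkyne (a cyclopropene forms).

Same in the 2-methoxyphenyl member and the 4-nitrophenyl member: the left-hand side holds two molecules. One is the carbene, C7 carrying F4 and F8. The other is a terminal alkyne, with C2 as the end carbon, bearing hydrogen, and C6 as the inner carbon, bonded to a quaternary carbon that also holds two methyl groups and a substituted phenyl ring. The right-hand side holds one molecule, the cyclopropene, with C2, C6 and C7 as its three ring atoms.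

Bond changes, same for both members: C7-C2 and C7-C6 are the two new bonds on the right-hand side. C2-C6 is a triple bond on the left-hand side and a double bond on the right-hand side. No connection between two atoms is gone.

The one changed group is on the phenyl ring. The 2-methoxyphenyl member has a methoxy group ortho to the ring carbon bonded to the quaternary carbon; the 4-nitrophenyl member has a nitro group para to that ring carbon. Neither group is on a reacting atom or next to one. Counted along the bonds, the methoxy oxygen is four bonds from C6 and the nitro nitrogen six. That placing is the same on both sides: the quaternary carbon is bonded to alkyne carbon C6 on the left-hand side and to ring carbon C6 on the right-hand side.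

What is compared throughout is the reaction energy at B3LYP-D3(BJ)/def2-SVP in the gas phase; a difference of 1.0 kcal/mol or less is too close to call; above that, the lower reaction energy is the more negative or less positive one; a reaction energy is, for both members, the difference between the separate, relaxed molecules of the two sides, left-hand side subtracted from right-hand side; the same structures, optimised at B3LYP-D3(BJ)/def2-SVP, are used for both kinds of energy, and the harmonic frequencies come from that level; free energy is meant at 298.15 K, with each molecule as an ideal gas at 1 atm; where two molecules become one, the free motion of two is traded for vibration in one, and the entropy so lost puts the reaction energy in free energy above the electronic one.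

Taken in electronic energy, the reaction energy is -60.1 kcal/mol in the 2-methoxyphenyl member's case and -58.1 kcal/mol in the 4-nitrophenyl member's, so that the 2-methoxyphenyl member lies 2.0 kcal/mol lower.

In free energy the reaction energy of the 2-methoxyphenyl member is -43.9 kcal/mol and that of the 4-nitrophenyl member -42.3 kcal/mol; the difference comes to 1.6 kcal/mol, and the lower value belongs to the 2-methoxyphenyl member.

Run the 4-nitrophenyl member's reaction forwards and the 2-methoxyphenyl member's backwards, on paper: the energy of that exchange is the 4-nitrophenyl member's reaction energy less the 2-methoxyphenyl member's.

Between electronic energy and free energy the shifts in reaction energy are +16.2 kcal/mol for the 2-methoxyphenyl member, +15.8 kcal/mol for the 4-nitrophenyl member; with its sign, the difference is +2.0 kcal/mol before and +1.6 kcal/mol after the change, 0.4 kcal/mol apart.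

The count for this class covers 249 pairs built from 147 reactions: 0.4 kcal/mol is the median size of a difference's change, 15.8 kcal/mol that of a reaction energy's shift; in eight pairs out of ten the change is 0.8 kcal/mol or less; of 101 pairs with a lower member in electronic energy, that member is still the lower in free energy in 63, the other one in none, and the call is too close in 38; the pairs counted for the class include this pair.

In the case of one more pair from this class, estimate the difference in free energy by the one in electronic energy; eight times out of ten the two lie within 0.8 kcal/mol; of the 101 ranked pairs the ranking survives in 63; one reaction energy alone shifts by 15.8 kcal/mol in the median, at least double the 0.4 kcal/mol of a difference; the accuracy of the harmonic treatment is not what these counts test.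

For this pair the rule is off by 0.4 kcal/mol, a miss within the 0.8 kcal/mol that covers eight pairs in ten; and the 2-methoxyphenyl member keeps the lower reaction energy from electronic energy to free energy.

How often such an estimate holds was counted on some computed cases of the class; for further cases it may hold less often.

The electronic reaction energies are better taken from ωB97M-V/def2-TZVP, which on the same geometries gives -52.7 kcal/mol for the 2-methoxyphenyl member and -50.5 kcal/mol for the 4-nitrophenyl member.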